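`CCOC(C)(C)[C:5]#[CH:7].C1CO[BH:1]O1>>CCOC(C)(C)/[CH:5]=[CH:7]/[B:1]1OCCO1`

`CC(C)(C(F)(F)F)[C:5]#[CH:7].C1CO[BH:1]O1>>CC(C)(C(F)(F)F)/[CH:5]=[CH:7]/[B:1]1OCCO1`

The two reactions drawn here belong to one class: read from left to right, each is a hydroboration of an alkyne by a free monomeric borane, boron and hydrogen adding to one side over four centres.

The single change between the two structures lies on the carbon joined to the alkyne: in the ethoxy member this carbon bears an ethoxy group, bound through its oxygen, and in the trifluoromethyl member it bears a trifluoromethyl group, bound through its carbon. In each alkyne the same carbon also carries two methyl groups and no hydrogen. Each alkyne is terminal: C7 is the end carbon with its one hydrogen, and C5 is the inner carbon, the direct neighbour of the carbon that bears the changed group. The partner is one and the same borane in both reactions, a five-membered ring of one boron, two oxygen and two carbon atoms. Its boron, B1, bears the hydrogen H1. In both reactions the new bond C7-B1 forms, the new bond C5-H1 forms, and B1-H1 breaks; C7-C5 drops from a triple to a double bond. Each product is an alkene with the boron ring on C7 and the former H1 on C5, and across the double bond the ring and the substituted carbon stand trans.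

Two barriers that lie 1.0 kcal/mol or less apart count as too close to call; the zero of both barriers is the separated molecules; the barriers are given at B3LYP-D3(BJ)/def2-SVP, in the gas phase, all of them; no structure is optimised anew for the other kind of energy: geometries and harmonic frequencies are those of B3LYP-D3(BJ)/def2-SVP; for the free energies every molecule counts as an ideal gas at 1 atm and 298.15 K; the free energy, unlike the electronic energy, counts that two separate molecules give up free motion to reach one saddle point. The ethoxy member comes to a barrier of 27.8 kcal/mol in electronic energy, the trifluoromethyl member to one of 31.4 kcal/mol, a gap of 3.6 kcal/mol with the ethoxy member as the lower. For the ethoxy member the barrier in free energy is 40.3 kcal/mol, for the trifluoromethyl member it is 43.5 kcal/mol; the gap is 3.2 kcal/mol, and the lower barrier is the ethoxy member's. With the change of the kind of energy the ethoxy member's barrier moves by +12.5 kcal/mol and the trifluoromethyl member's by +12.1 kcal/mol; the gap between the two, counted as the trifluoromethyl member's barrier less the ethoxy member's, changes from +3.6 kcal/mol to +3.2 kcal/mol, by 0.4 kcal/mol. Among 37 counted pairs that 43 reactions of the class form, the same change of the kind of energy moves a barrier by 12.0 kcal/mol in the median and a pair's gap by 0.6 kcal/mol, sizes without sign; eight of ten gaps move by 1.3 kcal/mol or less; the order that is called in electronic energy, in 30 pairs, stands in free energy in 30, is turned round in none and is too close to call in none; this pair is one of those counted. Should a further pair of this class come up, what the gap is in electronic energy serves as the estimate in free energy, and eight of ten stay within 1.3 kcal/mol of that; a barrier by itself moves by 12.0 kcal/mol in the median, at least twice as far as a gap (0.6 kcal/mol); what is counted is what the change of the kind of energy does to a pair's gap, not the error of the harmonic treatment. The gap of this pair moves by 0.4 kcal/mol, which lies within the 1.3 kcal/mol that covers eight cases of ten; and the order stands: the lower barrier is the ethoxy member's in electronic energy and in free energy.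

How often such an estimate holds was counted on some computed cases of the class; for further cases it may hold less often.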